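What changes in this ring closure when the fluorine on the alkyne's side chain is replaced by a trifluoromethyl group?

Let us begin with that one change, which sits on the alkyne. In the fluoro member the alkyne is `[CH:6]#[C:9]CF`: the methylene carbon attached to C9 carries a fluorine. In the trifluoromethyl member it is `C#CCC(F)(F)F`: the same methylene carbon carries a trifluoromethyl group. The other partner is `CC(C)/C=[S+]/[O-]` in both members. Here is the fluoro reaction as drawn, with the reacting atoms numbered: `CC(C)/[CH:1]=[S+:4]/[O-:5].FC[C:9]#[CH:6]>>CC(C)[C@@H:1]1[S:4][O:5][C:9](CF)=[CH:6]1`.

Read the drawing forward. Two new bonds form, C1-C6 and O5-C9, C1-S4 drops to a single bond, and C6-C9 drops from a triple to a double bond. The product holds a ring of five atoms: C1, S4, O5, C9 and C6.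

Now place the change on that drawing. The varied group stands on the methylene next to C9, the alkyne carbon that takes up O5. Three questions open up. How high is the barrier in each member? Does the group next to C9 touch O5-C9, the new bond closest to it? And what of C1-C6, at the other alkyne carbon?

Take the barrier first. Here the level is ωB97M-V/def2-TZVP//B3LYP-D3(BJ)/def2-SVP in the gas phase, energies are told in electronic energy and a barrier is measured from the separated molecules, save where something else is named. In the calculation, going from the trifluoromethyl member to the fluoro member lowers the barrier in electronic energy above the separated molecules at ωB97M-V/def2-TZVP//B3LYP-D3(BJ)/def2-SVP in the gas phase by 1.2 kcal/mol, from 19.2 kcal/mol to 18.0 kcal/mol.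

Now to each member's transition state, bond by bond. Charges are IAO charges and bond orders are Wiberg bond orders in the IAO basis, at B3LYP-D3(BJ)/def2-SVP. Begin with O5-C9, next to the change, then turn to C1-C6, and ask how far each has come and what charge sits on the reacting atoms. The two members are about the same in the share of its change in bond order that C1-C6 has made, the share of its change in bond order that O5-C9 has made, the charge on C1, the charge on O5, the charge on C6 and the charge on C9, all at the transition state.

Within the fluoro member, which of the two new bonds has come further? At the transition state of the fluoro member, O5-C9 is less advanced than C1-C6. And where on the path do the saddle points stand? The transition state is early in both members.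

Then the end of the step: where do the products stand? The reaction energy in electronic energy between the separate, relaxed molecules of the two sides at ωB97M-V/def2-TZVP//B3LYP-D3(BJ)/def2-SVP in the gas phase for the trifluoromethyl member, -55.0 kcal/mol, and that for the fluoro member, -55.8 kcal/mol, are about the same.

One look back at the barriers, now from the method of the geometries: in the calculation, the barrier in electronic energy above the separated molecules at B3LYP-D3(BJ)/def2-SVP in the gas phase for the trifluoromethyl member, 8.9 kcal/mol, is higher than that for the fluoro member, 7.4 kcal/mol.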